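`C[C:2](C)=[N+:4](C1CC1)[B-:1](F)(F)[CH2:9][CH:8]=[CH2:6]`

Groups at the reacting atoms, as drawn: C2, the imine carbon, carries two methyl groups; N4 carries a cyclopropyl group; B1 carries two fluorines and an allyl chain, bound through its methylene end C9, with C6 as the terminal methylene of the chain's double bond. The whole step, for later reference: `C[C:2](C)=[N+:4](C1CC1)[B-:1](F)(F)[CH2:9][CH:8]=[CH2:6]>>C[C:2](C)([CH2:6][CH:8]=[CH2:9])[N:4](C1CC1)[B:1](F)F`. As drawn, from left to right, this step is a transfer of the allyl group from boron to the imine carbon within the adduct of an allylborane with an imine, over a ring of six, giving an aminoborane.

Left side: one molecule, with the imine nitrogen N4 bound to B1, a formal plus on N4 and a formal minus on B1. Right side: also one molecule, this one with no formal charges on any atom, and with a terminal double bond at the free end of the chain. New on the product side is C6-C2, the bond that joins the terminal methylene of the chain to the imine carbon. Gone is C9-B1, so the chain leaves boron at one end and arrives on carbon at the other, and B1 has no bond to carbon on the right. Note the drawn double bonds: N4-C2 drops to a single bond, C6-C8 drops to a single bond, and C8-C9 rises to a double bond. C2 ends up with four neighbours, namely the two methyl groups, N4 and C6, and C9 is the methylene end of the new terminal double bond.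

Both reaction energies are taken between the reactant and the product, each at its lowest located minimum, the reactant side's energy being taken off the product side's; the class is one in which one molecule becomes another; a single level serves throughout, B3LYP-D3(BJ)/def2-SVP in the gas phase, for geometries and harmonic frequencies too. This step has an electronic reaction energy of -15.5 kcal/mol; with zero-point energy it stands at -13.4 kcal/mol: a correction of +2.1 kcal/mol. Zero-point energy is what vibrations hold even at absolute zero; the number of molecules stays the same, so no free motion is traded for vibration: the correction comes from vibrations that have grown stiffer or softer. Over 14,077 computed steps of every class in which one molecule becomes another (up to 26 non-hydrogen atoms), the corrections centre on a median of 0.0 kcal/mol, with four in five between -0.9 kcal/mol and +1.8 kcal/mol; so a step of no known class is estimated by its electronic reaction energy unchanged, with 1.8 kcal/mol as the margin. For the 42 steps counted in this class alone the correction has a median of +1.8 kcal/mol and spans +1.4 kcal/mol to +2.2 kcal/mol in four cases of five; this step's own correction lies inside that range. On a further step of the class the estimate of the reaction energy with zero-point energy is its electronic reaction energy plus 1.8 kcal/mol, give or take 0.4 kcal/mol, that range's farthest reach from its median; the margins told here describe the correction's spread, not the reaction energy's accuracy. This step by the coarser rule: -15.5 kcal/mol unchanged, against -13.4 kcal/mol from the calculation, a gap of 2.1 kcal/mol, outside that rule's margin of 1.8 kcal/mol. By the class's median, -15.5 kcal/mol plus 1.8 kcal/mol, the estimate for this step is -13.7 kcal/mol: a gap of 0.3 kcal/mol to the computed -13.4 kcal/mol, inside the class's margin of 0.4 kcal/mol; the nearer estimate is the class's.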